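Which bonds have to be made and which broken in `CC[C:2](C)=[N+:8]=[N-:5].COC(=O)[CH:7]=[CH2:1]>>CC[C@:2]1(C)[N:8]=[N:5][C@@H:7](C(=O)OC)[CH2:1]1`?

Start with the new ones: C2-C1 and N5-C7 have to be made. No two atoms bonded on the left are separated on the right, but C2-N8 drops to a single bond and C1-C7 drops to a single bond.

The step drawn here, read from left to right, is a 1,3-dipolar cycloaddition of a diazo compound to an alkene.

Now take each molecule in turn. In the diazo compound, C2 bears a methyl group and an ethyl group and is doubly bonded to N8, which is doubly bonded to the terminal N5. N8 carries a formal positive charge and N5 a formal negative charge. The alkene is methyl acrylate: C1 is its methylene end, and C7 carries one hydrogen and the methyl ester group. On the right stands a single molecule, a ring of five atoms running C2, N8, N5, C7, C1, and it has no formal charges. The two ring nitrogens are joined by a double bond. C2 and C7 are both stereocentres, each drawn with a defined configuration.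

All energies are electronic energies in the gas phase; the geometries come from B3LYP-D3(BJ)/def2-SVP and stay the same at both levels; a reaction energy is the difference between the separate, relaxed molecules of the two sides. The reaction energy of this step is -37.5 kcal/mol at M06-2X/def2-TZVP, -41.7 kcal/mol at ωB97M-V/def2-TZVP; the shift is -4.2 kcal/mol. Within the class, over 719 counted steps, the shift has its median at -4.3 kcal/mol; -4.9 kcal/mol to -3.6 kcal/mol holds eight of ten; among those counted, this step lies inside that span. On a further step of the class, the estimate of the reaction energy at ωB97M-V/def2-TZVP is the value at M06-2X/def2-TZVP less 4.3 kcal/mol, allowing 0.7 kcal/mol (how far that span reaches from its median); it is the shift's spread that the margin measures: how near either level comes to the true value is another matter. This step by the rule: -37.5 kcal/mol less 4.3 kcal/mol comes to -41.8 kcal/mol; at ωB97M-V/def2-TZVP the calculation gives -41.7 kcal/mol; the difference, 0.1 kcal/mol, is inside the margin.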